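What can be read off the drawing before any number is asked for? The reactant is `C/[CH:8]=[CH:7]\[C:9](=[O:2])[N:1](C)O`. N1 carries a methyl group and a hydroxy group and is bonded to the carbonyl carbon C9, which bears O2. C9 is joined to C7, C7 is doubly bonded to C8, and C8 carries a methyl group. The product is `C[CH:8]([CH:7]=[C:9]=[O:2])[N:1](C)O`. There N1 sits on C8, still with its methyl and hydroxy groups, and C8 is a saturated carbon. So N1-C8 forms and N1-C9 breaks. C7-C8 drops to a single bond, and C9-C7 rises to a double bond. The reacting atoms N1, C9, C7 and C8 make a ring of four atoms at the transition state.

What would one expect from that alone? The forecaster reasoned that the lone pair on nitrogen could guide the migration across the four-membered arrangement, so the bonds should change in a single continuous stage. The forecaster judged the product to be much the poorer side, with its cumulated unit in place of a conjugated amide, and it reasoned that the transition state should therefore be late. The forecaster thought the amide bond strong and the receiving carbon a reluctant partner, so the barrier was expected to be costly. The forecaster pictured nitrogen pivoting away from the carbonyl carbon at the outset, and it thought that the contact to the far carbon would close only afterwards.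

Two conventions have to be fixed before anything is weighed. For the energies, energies are given in electronic energy at B3LYP-D3(BJ)/def2-SVP in the gas phase, unless something else is named, and a barrier is counted from the minimum at the reactant end of the path. For the bonds, bond orders are Wiberg bond orders in the IAO basis.

How high is the top of the path? The calculation finds a barrier in electronic energy above the minimum at the reactant end of the path at B3LYP-D3(BJ)/def2-SVP in the gas phase that comes to 58.2 kcal/mol. A second level on the same geometry yields a barrier in electronic energy above the minimum at the reactant end of the path at ωB97M-V/def2-TZVP//B3LYP-D3(BJ)/def2-SVP in the gas phase that comes to 58.5 kcal/mol. On the height: the blind forecast of 44.0 kcal/mol for the barrier in electronic energy above the minimum at the reactant end of the path at B3LYP-D3(BJ)/def2-SVP in the gas phase was 14.2 kcal/mol too low.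

Where along the path does that top lie? The transition state comes at 48% of the stretch of the path in which the bonds change. As to its position, the blind forecast that the transition state would be late does not hold: judged by how far the bond changes have come, the transition state is central.

What do the two bonds to nitrogen look like in the middle of the stretch? The thing to watch is how long each of them is and what bond order it carries. 50% into the stretch of the path in which the bonds change, the electronic energy at B3LYP-D3(BJ)/def2-SVP in the gas phase stands at 57.2 kcal/mol above the minimum at the reactant end of the path; N1-C8 is 1.92 Å long (bond order 0.60), N1-C9 is 1.59 Å long (0.74).

Which of the two bonds moves ahead of the other? Concerning the sequence, the blind forecast that N1-C9 would change before N1-C8 along the path is one that the numbers lean against: in the middle of the stretch they put N1-C8 ahead, though not by enough on every measure for a firm call.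

Is there any pause on the way? The forecast that the path would run in one stage holds: along the path the bonds change in one stage.

What remains to be looked at is the product end, where nitrogen should be asked once more about both its carbon neighbours. 99% into the stretch of the path in which the bonds change, the electronic energy at B3LYP-D3(BJ)/def2-SVP in the gas phase stands at 27.2 kcal/mol above the minimum at the reactant end of the path; N1-C8 is 1.49 Å long (bond order 0.95), N1-C9 is 2.30 Å long (0.10).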